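Student: When this cyclic partner with its charged nitrogen and oxygen meets the alkene, what happens, bond by bond?

Tutor: Let us take it slowly and begin with the drawing: `C1C[N+:2]([O-:8])=[CH:6]C1.C[C:9](CO)=[CH2:3]>>C[C@@:9]1(CO)[C@@H:6]2CCC[N:2]2[O:8][CH2:3]1`. One partner, `[O-:8][N+:2]1=[CH:6]CCC1`, is a five-membered ring. Its nitrogen N2 carries a formal positive charge and holds O8, which carries a formal negative charge. N2 is also double-bonded to C6, a ring carbon with one hydrogen. The other partner is `[CH2:3]=[C:9](C)CO`. On C9 stand a methyl group and a hydroxymethyl group, and its double bond runs to C3, a methylene end.

As drawn, from left to right, this step is a 1,3-dipolar cycloaddition of a nitrone to an alkene.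

Now read across the arrow. Two bonds form: C6-C9 and O8-C3. C6-N2 drops to a single bond, and C9-C3 drops to a single bond. The product, `C[C@:9]1(CO)[CH2:3][O:8][N:2]2CCC[C@H:6]21`, has two five-membered rings that share one bond. In it, C9 still carries its methyl and hydroxymethyl groups, now with C6 and C3 as neighbours, and O8 stands between N2 and C3.

Now to the path, with two conventions in hand. Barriers are counted from the complex of the two partners; unless something else is named they are given in electronic energy, in the gas phase, at B3LYP-D3(BJ)/def2-SVP. By bond order is meant the Wiberg bond order in the IAO basis, by charge the IAO charge.

Keep your eye on the atom pairs C6, C9 and O8, C3. 3% into the stretch of the path in which the bonds change, the electronic energy at B3LYP-D3(BJ)/def2-SVP in the gas phase stands at 11.2 kcal/mol above the complex of the two partners; C6-C9 is 2.77 Å long (bond order 0.04), O8-C3 is 2.52 Å long (0.06).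

Do the two new bonds change together or one after the other? Along the path C6-C9 and O8-C3 change together. C6-C9 has made half of its change by 59% of the stretch of the path in which the bonds change, and O8-C3 has made half of its change by 59% of that stretch.

Where does the transition state lie? 56% of that stretch lies before the transition state. Judged by how far the bond changes have come at the transition state, 44% on average (under 40% early, over 60% late), the transition state is central; the per cent of the stretch says where it lies on the way, which is another measure.

How high is that transition state? The calculation gives a barrier of 24.8 kcal/mol in electronic energy above the complex of the two partners at B3LYP-D3(BJ)/def2-SVP in the gas phase. Beside it stands a barrier of 27.5 kcal/mol in electronic energy above the complex of the two partners at ωB97M-V/def2-TZVP//B3LYP-D3(BJ)/def2-SVP in the gas phase.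

Now look again at C6-C9 and O8-C3, this time at the transition state. 56% into the stretch of the path in which the bonds change, the electronic energy at B3LYP-D3(BJ)/def2-SVP in the gas phase stands at 24.8 kcal/mol above the complex of the two partners; C6-C9 is 2.16 Å long (bond order 0.42), O8-C3 is 2.00 Å long (0.43).

From the point at 56% of that stretch the energy has 33.9 kcal/mol yet to fall to the minimum at the product end of the path. The step has a reaction energy of -9.1 kcal/mol in electronic energy between the minima at the two ends of the path at B3LYP-D3(BJ)/def2-SVP in the gas phase.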